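In `CCC[C:8]1=[CH:1][S:4][C:2](C)(C)[CH:3]=[CH:6]1>>CCC/[C:8]([CH:1]=[S:4])=[CH:6]/[CH:3]=[C:2](C)C`, the bond that has to break is S4-C2. The step drawn here, read from left to right, is a six-electron ring opening of a 2H-thiopyran, in which the bond from sulfur to the saturated ring carbon breaks, to an open-chain thiocarbonyl compound with a cis middle double bond.

On the left stands a six-membered ring of five carbons and one sulfur, read round as S4, C1, C8, C6, C3, C2. It carries two double bonds, C8-C1 and C3-C6, and the single bond C6-C8 joins them. C2 is the saturated ring carbon; besides its bonds to S4 and C3 it bears two methyl groups. C8 bears a propyl chain, while C1, C6 and C3 each bear one hydrogen. S4 has two neighbours, C1 and C2.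

On the right stands an open chain with no ring in it, and S4 is bound to C1 alone. S4-C1 rises to a double bond, which makes the thiocarbonyl group, with one hydrogen on its carbon. C8-C1 drops to a single bond, and that single bond ties the thiocarbonyl group to C8. C6-C8 rises to a double bond. C3-C6 drops to a single bond. C2-C3 rises to a double bond, which puts C2, with its two methyl groups, at the end of the chain. S4, a ring neighbour of C2 on the left, stands at the opposite end.

One set of geometries, optimised at B3LYP-D3(BJ)/def2-SVP, serves both levels; a reaction energy is the difference between the reactant and the product, each at its lowest located minimum; the comparison is of electronic energies in the gas phase. The reaction energy of this step is 6.3 kcal/mol at B3LYP/def2-SVP, 10.9 kcal/mol at B3LYP-D3(BJ)/def2-SVP; the shift is +4.6 kcal/mol. Over 290 counted steps of this class, the median shift is +2.7 kcal/mol, with eight of ten between +1.4 kcal/mol and +4.0 kcal/mol; this step is among those counted and lies over that span. For a further step in this class, add 2.7 kcal/mol to its reaction energy at B3LYP/def2-SVP to estimate the one at B3LYP-D3(BJ)/def2-SVP; 1.3 kcal/mol is the margin (how far that span reaches from its median); what the margin covers is the shift's spread among the counted steps, not the error of either level. Applied to this step, the rule turns 6.3 kcal/mol into 9.0 kcal/mol (plus 2.7 kcal/mol); at B3LYP-D3(BJ)/def2-SVP the calculation gives 10.9 kcal/mol; the difference, 1.9 kcal/mol, is outside the margin.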